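`CO[C-:3]([CH:2]=[CH2:7])[N+:5]#[C:1]C>>CO[C:3]1=[CH:2][CH2:7][C:1](C)=[N:5]1` `CC(C)C[C-:3]([CH:2]=[CH2:7])[N+:5]#[C:1]C>>CC(C)C[C:3]1=[CH:2][CH2:7][C:1](C)=[N:5]1`

The two reactions drawn here belong to one class: read from left to right, each is a 1,5-electrocyclisation of a C-vinyl nitrile ylide.

Both reactions share one skeleton: a chain of five atoms, C7, C2, C3, N5 and C1, with a methyl group on C1. Each reactant is an open-chain nitrile ylide. C3 carries the formal negative charge and N5 the formal positive charge; N5 is triple-bonded to C1, and C3 bears a vinyl group made up of C2 and C7. In both reactions C1-C7 forms, joining the two ends of the chain, and no bond breaks. C3-C2 rises to a double bond and C2-C7 drops to a single bond, while the nitrogen-carbon triple bond of the reactant is drawn as a double bond in the product. The one group that is changed stands on C3: the methoxy member has a methoxy group there, bound through its oxygen, and the isobutyl member has an isobutyl group, bound through its methylene carbon. C3 is neither end of the new bond; it is next to C2 and N5, which are the neighbours of C7 and C1. Each product is a neutral five-membered ring of four carbons and one nitrogen, with one ring methylene and with the varied group on a carbon of the ring's carbon-carbon double bond.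

The level B3LYP-D3(BJ)/def2-SVP and the gas phase hold for every barrier here; either member's barrier starts from the reactant at its lowest located minimum; two barriers that lie 1.0 kcal/mol or less apart count as too close to call; both kinds of energy are asked on one set of geometries, optimised at B3LYP-D3(BJ)/def2-SVP, with the harmonic frequencies from there; the free energies are for 298.15 K, each molecule taken as an ideal gas at 1 atm. The methoxy member's barrier stands at 10.1 kcal/mol and the isobutyl member's at 13.0 kcal/mol in electronic energy; the methoxy member's is the lower by 2.9 kcal/mol. The barriers in free energy are 11.1 kcal/mol for the methoxy member and 13.0 kcal/mol for the isobutyl member; the methoxy member's is the lower by 1.9 kcal/mol. The barriers move by +1.0 kcal/mol for the methoxy member and by 0.0 kcal/mol for the isobutyl member between electronic energy and free energy: the gap (the isobutyl member's barrier less the methoxy member's) goes from +2.9 kcal/mol to +1.9 kcal/mol and so moves by 1.0 kcal/mol. Over 112 counted pairs, made of 98 reactions of this class, the sizes of the moves have these medians: 0.8 kcal/mol for a barrier, 0.4 kcal/mol for a gap; for eight of ten gaps the move is 1.1 kcal/mol or less; the order that is called in electronic energy, in 57 pairs, stands in free energy in 43, is turned round in 1 and is too close to call in 13; the count holds this pair too. When a further pair of the class is taken up, the gap in free energy is estimated as the gap in electronic energy, plus or minus 1.1 kcal/mol in eight cases of ten; a single barrier is another matter: its median move, 0.8 kcal/mol, is at least twice the gap's, 0.4 kcal/mol; the 1.1 kcal/mol comes from the spread of the gaps' moves and holds nothing of the error of the harmonic treatment. The gap of this pair moves by 1.0 kcal/mol, which lies within the 1.1 kcal/mol of eight in ten; the pair's order holds: the methoxy member has the lower barrier in electronic energy and in free energy.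

How often such an estimate holds was counted on some computed cases of the class; for further cases it may hold less often.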